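What barrier does the calculation give for the step `C[C@:4]12[C@H](C(N)=O)C[C@H:7]([N:3]=[N:9]1)[N:2]=[N:6]2>>C[C:4]1=[N:9][N:3]=[CH:7]C[C@H]1C(N)=O.[N:2]#[N:6]`, and how does that number differ from level to level?

Two bonds have to break, C4-N6 and N2-C7, and the drawn structures show no new bond between atoms that were apart. Four bonds change order instead. C4-N9 rises to a double bond, C7-N3 rises to a double bond, N3-N9 drops to a single bond, and N6-N2 becomes the triple bond of dinitrogen. In the reactant, C4 and C7 are the two bridgeheads, and C4 bears the methyl group. Three bridges of two atoms each join them: the N3-N9 unit, the N6-N2 unit, and a two-carbon bridge whose carbon next to C4 bears the carboxamide group. With N6-N2 gone as `N#N`, the atoms C4, N9, N3, C7 and the two bridge carbons remain as the six-membered ring of `CC1=NN=CC[C@H]1C(N)=O`.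

The step drawn here, read from left to right, is a retro-Diels-Alder loss of dinitrogen from the bicyclic adduct of an azine and an alkene.

The saddle point and the minima on both sides were optimised at B3LYP-D3(BJ)/def2-SVP. M06-2X/6-31G(d) and M06-2X/6-311+G(d,p) are single points on those geometries. Three questions are open. What does going to each of these two levels do to the barrier? How high does the barrier stand at each of the three levels? What is the reaction energy at each of them?

For the energies, the level is B3LYP-D3(BJ)/def2-SVP in the gas phase and the energies are given in electronic energy, unless something else is named; a barrier is counted from the reactant at its lowest located minimum.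

Start with the shifts. In electronic energy in the gas phase, the change from B3LYP-D3(BJ)/def2-SVP to M06-2X/6-31G(d)//B3LYP-D3(BJ)/def2-SVP raises the barrier, counted from the reactant at its lowest located minimum, by 2.3 kcal/mol. The remaining single-point level comes next. In electronic energy in the gas phase, the change from B3LYP-D3(BJ)/def2-SVP to M06-2X/6-311+G(d,p)//B3LYP-D3(BJ)/def2-SVP raises the barrier, counted from the reactant at its lowest located minimum, by 1.4 kcal/mol.

Now the barriers, starting from the level of the optimisation. The step has a barrier in electronic energy above the reactant at its lowest located minimum at B3LYP-D3(BJ)/def2-SVP in the gas phase that comes to 9.2 kcal/mol. The next figure is a barrier in electronic energy above the reactant at its lowest located minimum at M06-2X/6-31G(d)//B3LYP-D3(BJ)/def2-SVP in the gas phase that comes to 11.6 kcal/mol. The last of the three is a barrier in electronic energy above the reactant at its lowest located minimum at M06-2X/6-311+G(d,p)//B3LYP-D3(BJ)/def2-SVP in the gas phase that comes to 10.7 kcal/mol.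

The reaction energy concerns the two ends of the step: the bicyclic reactant on one side, the ring product and dinitrogen on the other. The levels keep their order. The calculation arrives at a -33.0 kcal/mol reaction energy in electronic energy between the separate, relaxed molecules of the two sides at B3LYP-D3(BJ)/def2-SVP in the gas phase. Next stands a -32.9 kcal/mol reaction energy in electronic energy between the separate, relaxed molecules of the two sides at M06-2X/6-31G(d)//B3LYP-D3(BJ)/def2-SVP in the gas phase. The remaining value is a -37.2 kcal/mol reaction energy in electronic energy between the separate, relaxed molecules of the two sides at M06-2X/6-311+G(d,p)//B3LYP-D3(BJ)/def2-SVP in the gas phase.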